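`[BH3-:6][NH3+:3].Fc1c(F)c(F)c([C:2](C(F)F)=[O:7])c(F)c1F`

Four bonds have to be made or broken, H3-O7, H6-C2, H3-N3 and B6-H6, in the reaction `[BH3-:6][NH3+:3].Fc1c(F)c(F)c([C:2](C(F)F)=[O:7])c(F)c1F>>[BH2:6][NH2:3].Fc1c(F)c(F)c([C@H:2](C(F)F)[OH:7])c(F)c1F`. As drawn, from left to right, this step is a transfer of two hydrogens from an amine borane to a carbonyl group. The amine borane is a single boron-nitrogen unit: B6 carries three hydrogens, H6 among them, and N3 carries three hydrogens, H3 among them. As drawn, B6 has a formal negative charge and N3 a formal positive charge, and the molecule as a whole is neutral. The other partner is a ketone with no formal charges. Its carbonyl carbon C2 has three neighbours: the carbonyl oxygen O7, the carbon of a difluoromethyl group and a ring carbon. The ring has six carbons; one bears the carbonyl group and each of the other five bears a fluorine, so the ring is a pentafluorophenyl group. The difluoromethyl carbon bears two fluorines and one hydrogen. O7 is bonded to C2 alone and bears no hydrogen. In the same step, B6-H6 and H3-N3 break, and C2-O7 drops to a single bond. New in the alcohol product are H6-C2 and H3-O7: C2 now bears four different groups, namely the former H6, O7, the ring and the difluoromethyl group, and is drawn with a defined configuration, while O7 now bears the former H3. In the second product, B6 and N3 remain bonded to each other, each with two hydrogens and with no formal charge as drawn. Gas phase, electronic energies, barriers from the complex of the two partners; the geometries come from B3LYP-D3(BJ)/def2-SVP. The two molecules first bind to a complex that lies 8.3 kcal/mol below them at B3LYP/def2-SVP; the saddle point lies above that complex and 0.3 kcal/mol below the separated molecules: hence the barriers here count from the complex. Keep basis-set superposition in mind: with a double-zeta basis, partners that sit close use each other's basis functions, so the complex and the saddle point both come out a few kcal/mol too low relative to the separated molecules. -0.9 kcal/mol: by so much this step's barrier moves from B3LYP/def2-SVP, 8.0 kcal/mol, to B3LYP-D3(BJ)/def2-SVP, 7.1 kcal/mol. Eight of ten of the 155 steps of its class computed alike show a move between -2.3 kcal/mol and -0.7 kcal/mol, with a median of -1.3 kcal/mol: this step lies inside that span. Add the class's median to a barrier at B3LYP/def2-SVP: in eight of ten or more of these steps the sum lay within 1.0 kcal/mol of the barrier at B3LYP-D3(BJ)/def2-SVP; on a next step of the class allow for as much. For this step the sum is 6.7 kcal/mol and the barrier at B3LYP-D3(BJ)/def2-SVP 7.1 kcal/mol: 0.4 kcal/mol apart, within the allowance; taken as it is, the barrier at B3LYP/def2-SVP misses that at B3LYP-D3(BJ)/def2-SVP by 0.9 kcal/mol; this step is one of the 155 steps counted.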